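In `CCC[NH2+:6][BH3-:7].C[CH:1]=[O:4]>>CCC[NH:6][BH2:7].C[CH2:1][OH:4]`, a propyl group sits on N6, which also carries H6, a further hydrogen and B7, while a methyl group and one hydrogen sit on C1, next to its double bond to O4.

As drawn, from left to right, this step is a transfer of two hydrogens from an amine borane to a carbonyl group.

The left side holds propylamine borane, `[BH3-:7][NH2+:6]CCC`, with a formal positive charge on N6 and a formal negative charge on B7, which bears H7 and two further hydrogens, together with acetaldehyde, `C[CH:1]=[O:4]`. The right side holds the aminoborane `[BH2:7][NH:6]CCC`, drawn with no formal charges, in which N6 bears one hydrogen and B7 bears two, together with ethanol, `C[CH2:1][OH:4]`. New on the product side are H6-O4 and H7-C1: O4 is the oxygen of a hydroxyl group, and C1 bears two hydrogens, the methyl group and O4. Gone are H6-N6 and B7-H7. C1-O4 drops to a single bond.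

All energies are electronic energies in the gas phase; both levels are run on one set of geometries, from B3LYP-D3(BJ)/def2-SVP; by reaction energy is meant the difference between the separate, relaxed molecules of the two sides. This step's reaction energy is -23.0 kcal/mol at M06-2X/def2-TZVP and -20.6 kcal/mol at ωB97M-V/def2-TZVP; the shift is +2.4 kcal/mol. For this class (296 counted steps), the median shift is +2.3 kcal/mol, with eight of ten between +2.0 kcal/mol and +2.7 kcal/mol; this step is among those counted and lies inside that span. On a further step of the class, its reaction energy at M06-2X/def2-TZVP plus 2.3 kcal/mol stands for the one at ωB97M-V/def2-TZVP, usually to within 0.4 kcal/mol, as far as that span reaches from the median; the margin tells how well the one level can stand in for the other in this class, not how accurate either is. On this step: -23.0 kcal/mol plus 2.3 kcal/mol gives -20.7 kcal/mol, against -20.6 kcal/mol at ωB97M-V/def2-TZVP, a gap of 0.1 kcal/mol, inside the margin.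

How often such an estimate holds was counted on some computed cases of the class; for further cases it may hold less often.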